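How far along its path does the saddle point of this step lie, and where does that stand among the steps of its kind?

Let us begin with the groups on the reacting atoms, read straight from the drawing: `N#CC[C@@H:2]1[C:8](=O)[CH:3]=[C:7]1Cl>>N#CC/[CH:2]=[C:7](/Cl)[CH:3]=[C:8]=O`. On the left stands a four-membered ring of carbon atoms. C2 carries a hydrogen and a cyanomethyl group, which is a methylene ending in a cyano group, and it is the one stereocentre drawn in the reactant. The cyano group stands outside the ring, with that methylene between it and C2. C8 is the carbonyl carbon of the ring: it has a double bond to oxygen, and its ring neighbours are C2 and C3. C3 carries one hydrogen and is joined to C7 by the double bond of the ring. C7 carries the chlorine atom and is bonded to C2 as well. The chlorine therefore stands on an alkene carbon next to C2, and the cyanomethyl group stands on the carbon next to the carbonyl carbon.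

As drawn, from left to right, this step is an electrocyclic ring opening of a cyclobutenone to a vinylketene.

Now take the bonds one at a time. C8-C2 breaks, and it is the one bond of the step that breaks. No new link between atoms appears. C8-C3 rises to a double bond, and C8 in the product `N#CC/[CH:2]=[C:7](/Cl)[CH:3]=[C:8]=O` has a double bond on each side, one to C3 and one to oxygen. C7-C2 rises to a double bond. C3-C7 drops to a single bond. The four former ring atoms now form an open chain, in the order C2, C7, C3, C8. Among them the reactant has four ring bonds, one of them double, and the product has three links, two of them double. Each group stays on its atom: the chlorine on C7, now an inner atom of the chain, the hydrogen on C3, the oxygen on C8, and the hydrogen and the cyanomethyl group on C2, now an end of the new alkene. The bonds of the cyanomethyl group stay as drawn.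

At B3LYP-D3(BJ)/def2-SVP in the gas phase: electronic energies, counted from the minimum at the reactant end of the path; a bond's progress is the share made of its change in Wiberg bond order between the path's two ends. The barrier comes to 26.4 kcal/mol, the reaction energy to -0.2 kcal/mol. At the saddle point C8-C2 measures 2.15 Å (bond order 0.39). The 632 steps of its class, computed alike, have a median of 59% for how far the breaking bond has come at the saddle point, and eight of ten lie between 56% and 63%; here it is 60%: this step lies inside that span. Of these steps the half with a reaction energy of -1.5 kcal/mol or under has its saddle points at a median of 58%, the other half at 60%: in this class the bonds have come less far at the saddle points of the steps with the lower reaction energies; this step is of the half with the higher reaction energies. Three classes computed alike, in the order of their median reaction energies, each with that median and with the median of how far the bonds have come at its saddle points: a 1,3-dipolar cycloaddition of a nitrile sulfide to an alkene, 410 steps: -33.6 kcal/mol, 27%; a [3,3]-sigmatropic rearrangement of an allylic imidate to an amide (the Overman type), 90 steps: -19.1 kcal/mol, 45%; this step's class, 632 steps: -1.5 kcal/mol, 59%. Within 4 points of the median of this step's class: there lie eight of ten or more of its steps, and so much a next step of the class has to allow for; less far the lower that next step's reaction energy. At the more reliable ωB97M-V/def2-TZVP the median reaction energy for the 1,3-dipolar cycloaddition of a nitrile sulfide to an alkene would be about -44 kcal/mol in place of -33.6 kcal/mol.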